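In `C=C/[CH:3]=[N+:1](/C)[CH2-:2]` the nitrogen N1 carries a methyl group and a formal positive charge, and it is joined to both reacting carbons of this partner. C3, doubly bonded to N1, holds one hydrogen and a vinyl group; C2, singly bonded to N1, is a methylene end with a formal negative charge. In `C[C:5]#[C:4]c1ccoc1` the triple bond runs between C5, which carries a methyl group, and C4, which carries a furan ring. Neither carbon of the triple bond bears a hydrogen. The whole step is drawn as `C=C/[CH:3]=[N+:1](/C)[CH2-:2].C[C:5]#[C:4]c1ccoc1>>C=C[C@H:3]1[N:1](C)[CH2:2][C:5](C)=[C:4]1c1ccoc1`. The step drawn here, read from left to right, is a 1,3-dipolar cycloaddition of an azomethine ylide to an alkyne.

C3-C4 and C2-C5 are the two new bonds. C2 and C3 come from one partner, C4 and C5 from the other. The product holds a five-membered ring of one nitrogen and four carbons, with the methyl group still on the nitrogen, the vinyl group on a saturated ring carbon, and the furan ring and the remaining methyl group on the two carbons of the ring double bond. C3-N1 drops to a single bond. C4-C5, triple on the left of the arrow, stands double on the right.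

Two conventions apply along the path. By bond order is meant the Wiberg bond order in the IAO basis, by charge the IAO charge. Unless something else is named, barriers are counted from the complex of the two partners and given in electronic energy, in the gas phase, at B3LYP-D3(BJ)/def2-SVP.

Where does the transition state lie on the stretch of the path in which the bonds change? The transition state comes at 20% of the stretch of the path in which the bonds change. For C2-C5 and C3-C4, the calculation finds that once 20% of the stretch of the path in which the bonds change lies behind, the electronic energy at B3LYP-D3(BJ)/def2-SVP in the gas phase has come to 5.3 kcal/mol above the complex of the two partners; C3-C4 measures 2.83 Å (bond order 0.10), C2-C5 measures 2.29 Å (0.28). The climb comes out as a 5.3 kcal/mol barrier above the complex of the two partners, in electronic energy at B3LYP-D3(BJ)/def2-SVP in the gas phase. Beside it stands an 8.0 kcal/mol barrier above the complex of the two partners, in electronic energy at ωB97M-V/def2-TZVP//B3LYP-D3(BJ)/def2-SVP in the gas phase.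

How far have the two new bonds come at the transition state? At the transition state the two forming bonds stand, on average, at 18% of their change in bond order; under 40% counts as early and over 60% as late, so it is early; the per cent of the stretch measures something else, the place on the way. Which of them, C2-C5 or C3-C4, has come further there? At the transition state, C3-C4 is less advanced than C2-C5. And do the two bonds change together or one after the other? Along the path C2-C5 changes before C3-C4. The path has a single stage.

Then, for C2-C5 and C3-C4, once 51% of the stretch of the path in which the bonds change lies behind, the electronic energy at B3LYP-D3(BJ)/def2-SVP in the gas phase has come to 10.7 kcal/mol below the complex of the two partners; C3-C4 measures 2.57 Å (bond order 0.27), C2-C5 measures 1.61 Å (0.88). The point at 51% of that stretch is not the path's end: its energy stands 56.7 kcal/mol above the minimum at the product end of the path. The calculation gives a reaction energy that comes to -67.4 kcal/mol between the minima at the two ends of the path, in electronic energy at B3LYP-D3(BJ)/def2-SVP in the gas phase.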